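The bonds to be made in `N#C[C:1]#[N+:4][O-:6].COC(=O)[C:5]1=[CH:9]C(=O)C=CC1=O>>COC(=O)[C@@:5]12C(=O)C=CC(=O)[C@@H:9]1[O:6][N:4]=[C:1]2C#N` are C1-C5 and O6-C9, and none of the drawn bonds has to break outright. The step drawn here, read from left to right, is a 1,3-dipolar cycloaddition of a nitrile oxide to an alkene.

On the left, `N#C[C:1]#[N+:4][O-:6]` has C1 carrying the cyano group and joined to N4, and N4 joined to O6. In the ring partner, C5 carries the ester group and C9 a hydrogen, and each of the two is bonded to a ring carbonyl carbon. C5-C9 drops to a single bond, and C1-N4, drawn triple on the left, stands double on the right. The new ring of the product has five atoms, C1, C5, C9, O6 and N4, and it shares C5-C9 with the six-membered ring.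

The saddle point and the minima on both sides were optimised at B3LYP-D3(BJ)/def2-SVP. At the saddle point the reacting atoms form a ring of five atoms, and the non-reacting exocyclic carbonyl group on C5 is s-cis. Every other level discussed here is a single point on those geometries, and the atoms stay where that optimisation left them. How high is the barrier to this one saddle point, and how far does the figure differ from level to level?

Unless the sentence names something else, read every energy as electronic energy at B3LYP-D3(BJ)/def2-SVP in the gas phase and every barrier as measured from the separated molecules. Take the basis set alone: going from B3LYP-D3(BJ)/def2-SVP to B3LYP-D3(BJ)/def2-TZVP//B3LYP-D3(BJ)/def2-SVP, in electronic energy in the gas phase, raises the barrier, counted from the separated molecules, by 3.6 kcal/mol. Now exchange the functional and keep the basis set: going from B3LYP-D3(BJ)/def2-SVP to ωB97X-D/def2-SVP//B3LYP-D3(BJ)/def2-SVP, in electronic energy in the gas phase, raises the barrier, counted from the separated molecules, by 3.7 kcal/mol. With functional and basis set both exchanged, going from B3LYP-D3(BJ)/def2-SVP to ωB97M-V/def2-TZVP//B3LYP-D3(BJ)/def2-SVP, in electronic energy in the gas phase, raises the barrier, counted from the separated molecules, by 3.7 kcal/mol.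

What are the barriers themselves, in the same order? The starting point of the comparison is a barrier of 8.3 kcal/mol in electronic energy above the separated molecules at B3LYP-D3(BJ)/def2-SVP in the gas phase. The first single point carries a barrier of 11.9 kcal/mol in electronic energy above the separated molecules at B3LYP-D3(BJ)/def2-TZVP//B3LYP-D3(BJ)/def2-SVP in the gas phase. The second carries a barrier of 12.0 kcal/mol in electronic energy above the separated molecules at ωB97X-D/def2-SVP//B3LYP-D3(BJ)/def2-SVP in the gas phase. The third carries a barrier of 12.0 kcal/mol in electronic energy above the separated molecules at ωB97M-V/def2-TZVP//B3LYP-D3(BJ)/def2-SVP in the gas phase.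

What separates the two ends of the step at each of these levels? The calculation begins with a reaction energy of -31.9 kcal/mol in electronic energy between the separate, relaxed molecules of the two sides at B3LYP-D3(BJ)/def2-SVP in the gas phase. The first single point carries a reaction energy of -27.6 kcal/mol in electronic energy between the separate, relaxed molecules of the two sides at B3LYP-D3(BJ)/def2-TZVP//B3LYP-D3(BJ)/def2-SVP in the gas phase. The second carries a reaction energy of -40.2 kcal/mol in electronic energy between the separate, relaxed molecules of the two sides at ωB97X-D/def2-SVP//B3LYP-D3(BJ)/def2-SVP in the gas phase. The third carries a reaction energy of -42.3 kcal/mol in electronic energy between the separate, relaxed molecules of the two sides at ωB97M-V/def2-TZVP//B3LYP-D3(BJ)/def2-SVP in the gas phase.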